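`CC(C)(C)O[C:6](=[CH2:7])[CH2:3][Se@@:2](C)=[O:5]>>CC(C)(C)O[C:6]([CH2:7][O:5][Se:2]C)=[CH2:3]`

`C[Se@@:2]([CH2:3][C:6](c1ccncc1)=[CH2:7])=[O:5]>>C[Se:2][O:5][CH2:7][C:6](c1ccncc1)=[CH2:3]`

Taken from left to right as drawn, each of the two reactions is a [2,3]-sigmatropic rearrangement of an allylic sulfoxide or selenoxide (the Mislow-Evans type).

The single change between the two structures is the group on C6: the tert-butoxy member carries a tert-butoxy group there, bound through its oxygen, and the 4-pyridyl member carries a 4-pyridyl ring, bound through the ring carbon opposite the nitrogen. On the left-hand side of each reaction stands an allylic selenoxide: Se2 bears O5 by a double bond and is joined to the methylene carbon C3, C3 is joined to C6, and C6 is double-bonded to the terminal methylene carbon C7. On the right-hand side stands an open-chain molecule in which O5 links Se2 to C7, and C3 is the terminal methylene carbon. In both reactions the right-hand side has the new bond C7-O5, and the bond C3-Se2 is gone. C6-C3 rises to a double bond, C7-C6 drops to a single bond, and Se2-O5 drops to a single bond. On both sides the group sits on C6, an atom whose bonds to C3 and C7 change order. C3 and C7, the carbons at the broken and the new bond, are neighbours of C6, and Se2 and O5 lie further off.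

Lower means further towards the negative; at 1.0 kcal/mol or less apart, two reaction energies are too close to call; the four reaction energies are computed at B3LYP-D3(BJ)/def2-SVP for the gas phase; for both members the reaction energy is taken between the reactant and the product, each at its lowest located minimum, right-hand side less left-hand side; structures are not part of the comparison: reactants and products are those of B3LYP-D3(BJ)/def2-SVP, and so are the harmonic frequencies; in the free energies the temperature is 298.15 K and each molecule is an ideal gas at 1 atm.

In electronic energy the tert-butoxy member shows a reaction energy of -16.8 kcal/mol, the 4-pyridyl member one of -18.1 kcal/mol; the 4-pyridyl member's reaction energy is the lower of the two, by 1.3 kcal/mol.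

The tert-butoxy member has a reaction energy of -16.3 kcal/mol in free energy, the 4-pyridyl member one of -17.5 kcal/mol: the 4-pyridyl member is lower in reaction energy by 1.2 kcal/mol.

The 4-pyridyl member's reaction energy less the tert-butoxy member's equals the energy of an exchange on paper, in which the 4-pyridyl member's reaction runs forwards and the tert-butoxy member's backwards.

The shifts from electronic energy to free energy are +0.5 kcal/mol (the tert-butoxy member) and +0.6 kcal/mol (the 4-pyridyl member); with its sign, the difference is -1.3 kcal/mol before and -1.2 kcal/mol after the change, 0.1 kcal/mol apart.

For this class the count runs over 66 pairs, which draw on 59 reactions: 0.5 kcal/mol is the median size of a difference's change, 0.5 kcal/mol that of a reaction energy's shift; in eight pairs out of ten the change is 0.9 kcal/mol or less; for the 39 pairs that can be ranked in electronic energy, the ranking in free energy is the same in 33, reversed in none and too close to call in 6; the pairs counted for the class include this pair.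

Looking ahead to the next pair of this class, carry the difference in electronic energy over unchanged; eight times out of ten the difference in free energy lies within 0.9 kcal/mol of that; the lower member stays the lower in 33 of 39 pairs that can be ranked; single reaction energies are shifted no more than differences in this class: 0.5 kcal/mol against 0.5 kcal/mol in the median; agreement between the two settings is counted; the accuracy of the harmonic treatment is a separate matter.

This pair: a change of 0.1 kcal/mol in the difference, within the 0.9 kcal/mol that covers eight pairs in ten; the 4-pyridyl member stays the lower member, in electronic energy and in free energy.

How often such an estimate holds was counted on some computed cases of the class; for further cases it may hold less often.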